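Which number do I give when someone asks for the barrier of this step, given that several get quoted for it?

Let us start from the structures, because the answer belongs to one particular saddle point: `Clc1ccc([C:4]#[CH:1])cc1.C[B:5](C)[Cl:9]>>C[B:5](C)/[C:4](c1ccc(Cl)cc1)=[CH:1]\[Cl:9]`. On the left, C4 carries a benzene ring with a chlorine atom on it, C1 carries a hydrogen, and a triple bond joins these two carbons. B5 carries two methyl groups and Cl9. On the right, C4-B5 is a new bond, C1-Cl9 is a new bond, B5-Cl9 is lost, and C4-C1 is drawn as a double bond.

The step drawn here, read from left to right, is a haloboration of an alkyne, boron and the halogen adding to one side over four centres.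

That leaves two questions for us. How high is the saddle point between these two sides, and what happens to that height when the kind of energy changes? And where does the step end?

We need a common footing for the numbers: unless something else is named, an energy here is an electronic energy at ωB97M-V/def2-TZVP on geometries from B3LYP-D3(BJ)/def2-SVP in the gas phase and a barrier is counted from the separated molecules. Our starting figure is a 21.1 kcal/mol barrier at ωB97M-V/def2-TZVP//B3LYP-D3(BJ)/def2-SVP in the gas phase, in electronic energy, above the separated molecules.

Now go one kind of energy at a time, and keep the label attached to every number you quote. Adding the zero-point energy brings us to a 22.3 kcal/mol barrier at ωB97M-V/def2-TZVP//B3LYP-D3(BJ)/def2-SVP in the gas phase, in electronic energy with zero-point energy, above the separated molecules.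

Enthalpy is the next kind. The enthalpy of activation is the difference in enthalpy between the saddle point and the separated molecules, where each enthalpy is the electronic energy plus the zero-point energy, the thermal energy and the pressure-volume term. For this step the calculation finds a 21.7 kcal/mol barrier at ωB97M-V/def2-TZVP//B3LYP-D3(BJ)/def2-SVP in the gas phase, in enthalpy, above the separated molecules. As a check on that shift, at B3LYP-D3(BJ)/def2-SVP in the gas phase, enthalpy in place of electronic energy moves the barrier, counted from the separated molecules, by 0.6 kcal/mol: the two values count as about the same.

Free energy comes next, with all vibrations treated as harmonic, and here we have a 35.2 kcal/mol barrier at ωB97M-V/def2-TZVP//B3LYP-D3(BJ)/def2-SVP in the gas phase, in free energy (harmonic, 1 atm), above the separated molecules. Seen as a shift, at B3LYP-D3(BJ)/def2-SVP in the gas phase, free energy (harmonic, 1 atm) in place of electronic energy raises the barrier, counted from the separated molecules, by 14.1 kcal/mol.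

What about the treatment of the low modes? The Grimme treatment gives a 35.6 kcal/mol barrier at ωB97M-V/def2-TZVP//B3LYP-D3(BJ)/def2-SVP in the gas phase, in free energy (low modes after Grimme, 1 atm), above the separated molecules.

One choice remains, the standard state. With harmonic vibrations, the new standard state gives a 33.3 kcal/mol barrier at ωB97M-V/def2-TZVP//B3LYP-D3(BJ)/def2-SVP in the gas phase, in free energy (harmonic, 1 M), above the separated molecules. With the Grimme treatment, the same change gives a 33.7 kcal/mol barrier at ωB97M-V/def2-TZVP//B3LYP-D3(BJ)/def2-SVP in the gas phase, in free energy (low modes after Grimme, 1 M), above the separated molecules.

So when you are asked for the barrier, quote the number together with its full label, since all of these describe the same saddle point.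

Now for where the step leads. The step shows a reaction energy of -6.3 kcal/mol at B3LYP-D3(BJ)/def2-SVP in the gas phase, in electronic energy, between the minima at the two ends of the path. It also shows a reaction energy of -4.7 kcal/mol at ωB97M-V/def2-TZVP//B3LYP-D3(BJ)/def2-SVP in the gas phase, in electronic energy, between the minima at the two ends of the path.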